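Student: In the rearrangement `c1ccc(-c2c[cH:3][cH:8][cH:4][c:6]2[O:9][CH2:5][CH:1]=[CH2:7])nc1>>C1=C(c2ccccn2)[C:6](=[O:9])[C@H:4]([CH2:7][CH:1]=[CH2:5])[CH:8]=[CH:3]1`, what changes when the 2-pyridyl group is replaced by the acetamido group, as in `CC(=O)Nc1c[cH:3][cH:8][cH:4][c:6]1[O:9][CH2:5][CH:1]=[CH2:7]>>CC(=O)NC1=C[CH:3]=[CH:8][C@@H:4]([CH2:7][CH:1]=[CH2:5])[C:6]1=[O:9]`?

Tutor: Begin with the bonds. In both reactions C4-C7 has to form and O9-C5 has to break. The three-carbon chain C5, C1, C7 leaves O9 and ends up on the ring carbon C4, attached through C7. C4 keeps its hydrogen. Read along the chain: C5-C1 rises to a double bond and C1-C7 drops to a single bond. In the ring, C6-O9 rises to a double bond, and C8-C3 rises to a double bond as well.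

Now find the group that was changed. C6 has two ring neighbours: C4 and the carbon that bears the group. That carbon forms and breaks no bond of its own. It is joined to C6, and C6 carries O9, so the carbon bearing the group stands two bonds from C4 and two bonds from O9. Does a change at that distance touch the barrier at all? If it does, what happens to each of the two bonds at the transition state, and where does each step end?

Take the barrier to begin with. For the energies from here on, energies are given in electronic energy at ωB97M-V/def2-TZVP//B3LYP-D3(BJ)/def2-SVP in the gas phase and a barrier is counted from the reactant at its lowest located minimum, unless something else is named. Now compare the two groups: going from the acetamido member to the 2-pyridyl member raises the barrier in electronic energy above the reactant at its lowest located minimum at ωB97M-V/def2-TZVP//B3LYP-D3(BJ)/def2-SVP in the gas phase by 2.4 kcal/mol, from 36.0 kcal/mol to 38.4 kcal/mol.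

Next, look inside each transition state. For this part, by bond order is meant the Wiberg bond order in the IAO basis, by charge the IAO charge, at B3LYP-D3(BJ)/def2-SVP. Take O9-C5, the bond that is lost, and set it beside C4-C7, the new bond. Which of the two has come further in each member? At the transition state of the acetamido member, O9-C5 is further along than C4-C7, and at the transition state of the 2-pyridyl member, O9-C5 is further along than C4-C7.

Where on the path between reactant and product does the saddle point stand? In the calculation, the transition state is central in both members.

What about the progress of the two bonds, the charges on the reacting atoms and the evenness of the change? Here the two members are about the same in the mean share of their change in bond order that the two forming and breaking bonds have made, the charge on C4, the charge on O9, the charge on C5, the charge on C7 and the synchronicity, all at the transition state.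

Where does each step end? Compare the two products, each with its own reactant: the reaction energy in electronic energy between the reactant and the product, each at its lowest located minimum at ωB97M-V/def2-TZVP//B3LYP-D3(BJ)/def2-SVP in the gas phase for the 2-pyridyl member, 8.2 kcal/mol, is higher than that for the acetamido member, 5.1 kcal/mol.

One further comparison of the two barriers remains, and you can hold it beside the one we began with. The barrier in electronic energy above the reactant at its lowest located minimum at B3LYP-D3(BJ)/def2-SVP in the gas phase for the acetamido member, 29.4 kcal/mol, is lower than that for the 2-pyridyl member, 31.1 kcal/mol.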